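`FC(F)(F)[C:9]([CH:7]=[CH2:1])=[CH2:5].O=C1C=C(Br)C(=O)[CH:4]=[CH:6]1`

The ring of atoms in which the bonds change has six members, C1, C7, C9, C5, C6 and C4, and it can be read from the reaction as drawn: `FC(F)(F)[C:9]([CH:7]=[CH2:1])=[CH2:5].O=C1C=C(Br)C(=O)[CH:4]=[CH:6]1>>O=C1C=C(Br)C(=O)[C@@H:4]2[CH2:1][CH:7]=[C:9](C(F)(F)F)[CH2:5][C@H:6]12`. As drawn, from left to right, this step is a Diels-Alder reaction. Two molecules stand on the left. One is a substituted butadiene, `[CH2:1]=[CH:7][C:9](=[CH2:5])C(F)(F)F`, with double bonds between C1 and C7 and between C9 and C5, and a single bond between C7 and C9. The other is a bromoquinone, `O=C1[CH:6]=[CH:4]C(=O)C(Br)=C1`, a six-membered ring with two carbonyl groups and two ring double bonds, of which C4-C6 is the one that takes part. One molecule stands on the right, `O=C1C=C(Br)C(=O)[C@@H:4]2[CH2:1][CH:7]=[C:9](C(F)(F)F)[CH2:5][C@H:6]12`, with two six-membered rings that share C4 and C6. Two bonds form, and the drawing pairs the ends of the diene with the quinone carbons in one definite way: C1-C4 is a new bond, and C5-C6 is a new bond. C1-C7 drops to a single bond, C9-C5 drops to a single bond, and C4-C6 drops to a single bond. C7-C9 rises to a double bond. C1 and C5 are methylene ends. The trifluoromethyl group stands on C9, the inner carbon bonded to C5. C4 and C6 each carry one hydrogen, and the product is drawn with a defined configuration at both. The bromine stands on a quinone carbon outside the ring of change, two bonds from C4 and three from C6. For both reaction energies the reactant side's energy is taken off the product side's: a difference between the separate, relaxed molecules of the two sides; throughout this class two molecules become one; the level is B3LYP-D3(BJ)/def2-SVP in the gas phase, for geometries and harmonic frequencies too; each species counts as an ideal gas at 1 atm, 298.15 K. The electronic reaction energy of this step, -46.6 kcal/mol, becomes -28.0 kcal/mol in free energy: the correction amounts to +18.6 kcal/mol. The entropy term alone comes to +14.8 kcal/mol: the product is one molecule where two moved and turned freely, and that motion is now vibration; beside the entropy term stands +3.8 kcal/mol of zero-point energy and thermal enthalpy. Whatever the class, over 22,021 computed steps in which two molecules become one, the largest with 28 non-hydrogen atoms, +18.1 kcal/mol is the median correction, and from +16.1 kcal/mol to +19.7 kcal/mol lie four in five; where no class is known, add 18.1 kcal/mol to the electronic reaction energy and keep a margin of 2.0 kcal/mol. That count is mostly of cycloadditions, though, and a whole class of any kind can lie outside its margin, often at about 15 kcal/mol. Set apart as this class, 4,078 counted steps show a median correction of +18.9 kcal/mol, with +17.3 kcal/mol to +19.7 kcal/mol for four in five; this step lies inside that range. Knowing the class sharpens the estimate: add 18.9 kcal/mol to the electronic reaction energy of a further step to reach the one in free energy, margin 1.6 kcal/mol, as far as that range reaches from the median; neither margin says how accurate a reaction energy is at this level: each measures the spread of the correction. For this step the count of molecules alone leads to -28.5 kcal/mol, the calculation to -28.0 kcal/mol: a gap of 0.5 kcal/mol, inside the count's margin of 2.0 kcal/mol. Worked with the class's median, -46.6 kcal/mol plus 18.9 kcal/mol comes to -27.7 kcal/mol, 0.3 kcal/mol from the computed -28.0 kcal/mol, inside the class's margin of 1.6 kcal/mol; the nearer estimate is the class's.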